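Reading `COC(=O)[C:8]#[N+:5][N-:6]C.C1CC1[N:7]=[CH2:9]>>COC(=O)[C:8]1=[N:5][N:6](C)[CH2:9][N:7]1C1CC1` bond by bond, I have to make C8-N7 and N6-C9, and nothing has to break outright.

As drawn, from left to right, this step is a 1,3-dipolar cycloaddition of a nitrile imine to an imine.

Two molecules stand on the left. The first, `C[N-:6][N+:5]#[C:8]C(=O)OC`, has a chain of three atoms, C8, N5 and N6, with a triple bond C8-N5, a formal plus charge on N5 and a formal minus charge on N6. One end of that chain, C8, carries the methyl ester group, and the other end, N6, carries a methyl group. The second molecule, `[CH2:9]=[N:7]C1CC1`, is the imine, with the double bond N7-C9. Its C9 is a methylene end, and its N7 carries a cyclopropyl group.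

The right side is one molecule, `COC(=O)[C:8]1=[N:5][N:6](C)[CH2:9][N:7]1C1CC1`. The two new bonds tie both ends of the chain to both ends of the imine, and this closes a five-membered ring of three nitrogens and two carbons. C8-N5 becomes a double bond, the one double bond in the ring. N7-C9 drops to a single bond. The formal charges on N5 and N6 are gone from the drawing, and the product is drawn as a neutral molecule. N6 and N7 each end up with three single bonds.

A reaction energy here is the product side's energy less the reactant side's, taken between the separate, relaxed molecules of the two sides; the class is one in which two molecules become one; geometries, harmonic frequencies and energies are all computed at B3LYP-D3(BJ)/def2-SVP in the gas phase. The electronic reaction energy of this step, -60.9 kcal/mol, becomes -56.1 kcal/mol with zero-point energy: the correction amounts to +4.8 kcal/mol. Every vibration keeps some energy even at absolute zero, its zero-point energy; where two molecules join, part of their translation and rotation turns into new vibrations, which add to the product side's zero-point energy. Leaving the class aside and counting all 22,029 computed steps in which two molecules become one, none larger than 28 non-hydrogen atoms, the corrections have their median at +4.5 kcal/mol; +3.4 kcal/mol to +5.6 kcal/mol holds four in five; a step of an unknown class can go by this: add 4.5 kcal/mol to its electronic reaction energy, give or take 1.1 kcal/mol. That count is mostly of cycloadditions, though, and a whole class of any kind can lie outside its margin. Set apart as this class, 49 counted steps show a median correction of +5.3 kcal/mol, with +4.6 kcal/mol to +6.3 kcal/mol for four in five; the step told here stands inside that range. With the class known, add 5.3 kcal/mol to a further step's electronic reaction energy to get the one with zero-point energy, with a margin of 1.0 kcal/mol (how far that range reaches from its median); such a margin covers the correction alone and says nothing of how accurate either reaction energy is. On this step the coarser rule gives -56.4 kcal/mol against -56.1 kcal/mol computed: 0.3 kcal/mol apart, inside the coarser rule's margin of 1.1 kcal/mol. With the class's median instead, -60.9 kcal/mol plus 5.3 kcal/mol makes -55.6 kcal/mol, 0.5 kcal/mol away from the computed -56.1 kcal/mol, inside the class's margin of 1.0 kcal/mol; here the coarser rule comes nearer.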